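`N#C[CH2:9][NH:5][CH:2]=[O:4]`

Two bonds carry this rearrangement: N5-C9 breaks and O4-C9 forms. In the reactant `N#C[CH2:9][NH:5][CH:2]=[O:4]` the methylene carbon C9, which bears the cyano group, is attached to the amide nitrogen N5; N5 in turn is bonded to the formyl carbon C2, and C2 is doubly bonded to O4. In the product `[H]/[N:5]=[CH:2]/[O:4][CH2:9]C#N` the same methylene carbon is attached to O4, and N5 keeps its hydrogen. The drawn structures show two further changes. C2-N5 rises to a double bond, and O4-C2 drops to a single bond. The whole event is a shift of the cyanomethyl group from one end of the three-atom unit N5, C2, O4 to the other, written as `N#C[CH2:9][NH:5][CH:2]=[O:4]>>[H]/[N:5]=[CH:2]/[O:4][CH2:9]C#N`.

The atoms that take part are C9, N5, C2 and O4, so the reacting atoms close a ring of four atoms at the transition state. C9 must be in contact with both its old partner and its new one while C2 remains bonded to each of them.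

Several questions are open from the drawings alone. Does the migration pass through an intermediate, or is there a single climb? Where on the path does the transition state lie? How far has each of the two bonds to C9 changed there? How high is the barrier?

Two conventions are needed for what comes next. Throughout, by bond order is meant the Wiberg bond order in the IAO basis. In addition, energies are given in electronic energy at B3LYP-D3(BJ)/def2-SVP in the gas phase, unless something else is named, and a barrier is counted from the minimum at the reactant end of the path.

On the number of stages, the calculation gives a direct statement: the path runs in one stage.

The path can then be followed from the reactant end, with attention on C9 and its distances to N5 and O4. The calculation gives this position near the start: 4% into the stretch of the path in which the bonds change, the electronic energy at B3LYP-D3(BJ)/def2-SVP in the gas phase stands at 29.1 kcal/mol above the minimum at the reactant end of the path; O4-C9 is 2.37 Å long (bond order 0.03), N5-C9 is 1.73 Å long (0.89).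

The next thing to look at is the top of the profile. According to the calculation, the transition state comes at 50% of the stretch of the path in which the bonds change, and judged by how far the bond changes have come, the transition state is central. The geometry of the four-membered ring is of interest here, and the calculation finds that 50% into the stretch of the path in which the bonds change, the electronic energy at B3LYP-D3(BJ)/def2-SVP in the gas phase stands at 71.2 kcal/mol above the minimum at the reactant end of the path; O4-C9 is 2.11 Å long (bond order 0.38), N5-C9 is 2.18 Å long (0.39).

What can be said about the relative progress of the two bonds to C9? For the saddle point itself the calculation finds that at the transition state, O4-C9 is less advanced than N5-C9. For the path as a whole it gives two markers: N5-C9 is half changed at 43% of the stretch of the path in which the bonds change, and O4-C9 is half changed at 57% of that stretch.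

The height of the climb is the remaining quantity on the reactant side. The calculation gives a barrier of 71.2 kcal/mol in electronic energy above the minimum at the reactant end of the path at B3LYP-D3(BJ)/def2-SVP in the gas phase. A single-point treatment on the same geometries gives a barrier of 74.1 kcal/mol in electronic energy above the minimum at the reactant end of the path at ωB97M-V/def2-TZVP//B3LYP-D3(BJ)/def2-SVP in the gas phase.

Beyond the saddle point the object of interest is again C9, now viewed from the oxygen side, together with what remains of its contact to N5. At the product end the calculation finds that 99% into the stretch of the path in which the bonds change, the electronic energy at B3LYP-D3(BJ)/def2-SVP in the gas phase stands at 31.3 kcal/mol above the minimum at the reactant end of the path; O4-C9 is 1.60 Å long (bond order 0.86), N5-C9 is 2.44 Å long (0.04).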